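Here is the step I am stuck on, `CC(=O)O[C:8](/[CH:4]=[N:2]/C)=[C:9](\C)[CH3:1]>>CC(=O)O/[C:8](=[CH:4]/[NH:2]C)[C:9](C)=[CH2:1]`: how high is its barrier, and what does its transition state look like?

The forecaster pictured a hydrogen travelling along a conjugated chain of five atoms. Let us read that chain off the drawing. In the reactant, C1 is a methyl carbon bonded to C9, and it carries H1. C9 is double-bonded to C8, C8 is bonded to C4, and C4 is double-bonded to N2, the imine nitrogen. C8 bears the ester group and C9 bears a second methyl group. On the product side, the former H1 is bonded to N2. So H1-N2 forms and H1-C1 breaks. C1-C9 and C8-C4 each rise to a double bond, while C9-C8 and C4-N2 each drop to a single bond.

The forecaster judged the ester group and the second methyl group to be spectators. It reasoned that nitrogen, with its lone pair, would be a better partner for the moving hydrogen than a carbon end would be. The barrier should then lie below that of an all-carbon chain. It also reasoned that a carbon-hydrogen bond of a methyl group would still have to be broken, and that the product would not lie strongly downhill. From these thoughts the forecaster guessed a single figure for the barrier.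

Then there is the geometry. The forecaster expected H1 to stand roughly midway between C1 and N2. It reasoned that H1-N2 would be the shorter of the two bonds because nitrogen-hydrogen bonds should be shorter at equilibrium than carbon-hydrogen ones. The forecaster guessed one length for each of these two bonds. The two sides should lie near each other in energy, and the forecaster concluded that the transition state would be central.

Now let us go through the calculation, one question at a time.

As drawn, from left to right, this step is a [1,5] sigmatropic shift of hydrogen from a methyl group, cis to the imine carbon and facing the lone pair of nitrogen, to the nitrogen of a 1-azadiene, giving a dienamine.

The path has a single stage. Its saddle point has a single imaginary frequency of 1786i cm-1.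

Start with the bond that breaks. The optimised structures have H1-C1 at 1.09 Å at the reactant end of the path and H1-C1 at 1.41 Å at the transition state. The forecast of 1.40 Å for H1-C1 was 0.01 Å too short, which counts as a hit.

Now take the bond that forms. On this side we find H1-N2 at 1.02 Å at the product end of the path and H1-N2 at 1.31 Å at the transition state. The forecast of 1.33 Å for H1-N2 was 0.02 Å too long, which counts as a hit.

Lengths are one measure, and you will want a second one for how far each bond has come. Here, the bond orders are of Wiberg's kind, in the IAO basis and the charges are IAO charges. The two bonds to the moving hydrogen carry a bond order of 0.45 for H1-N2 at the transition state and a bond order of 0.44 for H1-C1. Along the chain, two bonds have a bond order of 1.32 for C1-C9 and a bond order of 1.31 for C8-C4. The other two have a bond order of 1.41 for C9-C8 and a bond order of 1.54 for C4-N2.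

Put those bond orders on a common scale. H1-N2 stands at 50% of its change in bond order, and H1-C1 stands at 54% of its change in bond order. On average the two forming and breaking bonds stand at 52% of their change in bond order. The blind forecast that the transition state would be central holds: the saddle point is central.

You can look at the same point in two further ways. At the transition state, H1-C1 and H1-N2 are about equally far along, with a synchronicity of 0.96 at the transition state. In the motion of the saddle point itself, H1-N2 makes up 51% of the stretching of the two forming and breaking bonds in the imaginary mode, and H1-C1 makes up 49% of the stretching of the two forming and breaking bonds in the imaginary mode.

Next come the charges, each beside its value in the reactant. H1 goes with a charge of 0.17 e on H1 at the reactant end of the path and a charge of 0.21 e on H1 at the transition state. For C1 the pair is a charge of -0.40 e on C1 at the reactant end of the path and a charge of -0.46 e on C1 at the transition state. N2 has a charge of -0.26 e on N2 at the reactant end of the path and a charge of -0.26 e on N2 at the transition state.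

That leaves your first question, the height of the climb. The level is B3LYP-D3(BJ)/def2-SVP in the gas phase and the energies are given in enthalpy, unless something else is named; a barrier is counted from the reactant at its lowest located minimum. The step as a whole carries a reaction energy in enthalpy between the separate, relaxed molecules of the two sides at B3LYP-D3(BJ)/def2-SVP in the gas phase that comes to 5.8 kcal/mol. At this level, the step is more uphill than the forecaster expected when it placed the two sides near each other in energy.

Two continuum models of solvent come next. Going from the gas phase to the SMD (solvation model based on density) continuum model of acetonitrile at B3LYP-D3(BJ)/def2-SVP, in electronic energy, moves the barrier, counted from the reactant at its lowest located minimum, by 0.3 kcal/mol, which counts as about the same. Going from the gas phase to the SMD (solvation model based on density) continuum model of toluene at B3LYP-D3(BJ)/def2-SVP, in electronic energy, moves the barrier, counted from the reactant at its lowest located minimum, by 0.0 kcal/mol, which counts as about the same.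

Now for the barrier itself, which the calculation estimates several ways. One estimate is a barrier of 27.3 kcal/mol in enthalpy above the reactant at its lowest located minimum at B3LYP-D3(BJ)/6-31G(d)//B3LYP-D3(BJ)/def2-SVP in the gas phase. Another is a barrier of 26.6 kcal/mol in enthalpy above the reactant at its lowest located minimum at ωB97X-D/def2-TZVP//B3LYP-D3(BJ)/def2-SVP in the gas phase. A third is a barrier of 23.2 kcal/mol in enthalpy above the reactant at its lowest located minimum at PBE0-D3(BJ)/def2-TZVP//B3LYP-D3(BJ)/def2-SVP in the gas phase. Last comes a barrier of 23.7 kcal/mol in enthalpy above the reactant at its lowest located minimum at B3LYP-D3(BJ)/def2-SVP in the gas phase. The blind forecast of 30.0 kcal/mol for the barrier in enthalpy above the reactant at its lowest located minimum at B3LYP-D3(BJ)/def2-SVP in the gas phase was 6.3 kcal/mol too high.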